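`C/[CH:3]=[C:8](/C)[C@@H:1](O)[C:7](=O)O`

Question: how does the carboxyl carbon C7 of `C/[CH:3]=[C:8](/C)[C@@H:1](O)[C:7](=O)O` travel from C1 to C3, where on the path does the transition state lie, and how high is the barrier?

Start with the groups as drawn. In the labelled reactant `C/[CH:3]=[C:8](/C)[C@@H:1](O)[C:7](=O)O`, C1 is a stereocentre that carries a hydroxyl group, a hydrogen, the carboxylic acid carbon C7 and the alkene carbon C8. C8 bears a methyl group and is doubly bonded to C3, which carries a hydrogen and a second methyl group. In the labelled product `C[C@H:3]([C:7](=O)O)/[C:8](C)=[CH:1]\O`, the acid group stands on C3, which has become a stereocentre, and the hydroxyl group stands on a vinylic C1, so the product is an enol. The bookkeeping is short. C1-C7 breaks. C7-C3 forms. C8-C3 drops to a single bond, and C1-C8 rises to a double bond. No hydrogen changes its place. At the transition state the reacting atoms C1, C8, C3 and C7 form a ring of four atoms.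

What would one expect from the structures alone? The forecaster reasoned that C7 would have to bridge C1 and C3 while both of its partial bonds are weak. It reasoned that the carbonyl of the acid group and the hydroxyl on C1 could help only slightly, so that the barrier should exceed what hydrogen shifts or bimolecular additions need. The forecaster argued that the bond to be broken is a full single bond, whereas the new bond could develop only once C7 reaches the other end of the allyl unit. From this it expected the breaking to run ahead of the making. The forecaster judged reactant and product to be close in energy, so the transition state should sit near the middle of the path. The forecaster pictured one saddle governing the whole motion, so that the loosening of one bond should flow directly into the making of the other.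

Now along the computed path. Two conventions come beforehand: barriers are counted from the minimum at the reactant end of the path; unless something else is named they are given in electronic energy, in the gas phase, at B3LYP-D3(BJ)/def2-SVP. Further, the bond orders are of Wiberg's kind, in the IAO basis and the charges are IAO charges.

Near the reactant end, look at the distance of C7 from each end of the allyl unit: 4% into the stretch of the path in which the bonds change, the electronic energy at B3LYP-D3(BJ)/def2-SVP in the gas phase stands at 30.1 kcal/mol above the minimum at the reactant end of the path; C7-C3 is 2.54 Å long (bond order 0.07), C1-C7 is 1.61 Å long (0.87).

The next thing to locate is the top of the profile. In the calculation, the transition state comes at 47% of the stretch of the path in which the bonds change. On its position, the blind forecast that the transition state would be central holds: judged by how far the bond changes have come, the transition state is central. The climb to it comes out as a barrier of 69.1 kcal/mol in electronic energy above the minimum at the reactant end of the path at B3LYP-D3(BJ)/def2-SVP in the gas phase. Single-point energies on the same geometries yield a barrier of 74.9 kcal/mol in electronic energy above the minimum at the reactant end of the path at ωB97M-V/def2-TZVP//B3LYP-D3(BJ)/def2-SVP in the gas phase. Regarding the height, the blind forecast of 48.0 kcal/mol for the barrier in electronic energy above the minimum at the reactant end of the path at B3LYP-D3(BJ)/def2-SVP in the gas phase was 21.1 kcal/mol too low.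

Beyond the top, look again at the two bonds of C7: 75% into the stretch of the path in which the bonds change, the electronic energy at B3LYP-D3(BJ)/def2-SVP in the gas phase stands at 56.9 kcal/mol above the minimum at the reactant end of the path; C7-C3 is 1.83 Å long (bond order 0.65), C1-C7 is 2.29 Å long (0.15).

Do the two bonds change one after the other? For the old bond, C1-C7 is half changed at 37% of the stretch of the path in which the bonds change. For the new bond, C7-C3 is half changed at 65% of that stretch. As for the sequence, the blind forecast that C1-C7 would change before C7-C3 along the path holds: along the path C1-C7 changes before C7-C3.

The forecast that the path would run in one stage holds: the path has a single stage.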